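Notes on one ring opening, for later use. The forecaster could see the structures, the bonds that change, the level and the medium. It could see no number of the calculation. The step as drawn: `COC[C:6]1=[CH:5][C:3](C)(C)[S:4][CH:8]=[CH:7]1>>COC/[C:6]([CH:5]=[C:3](C)C)=[CH:7]/[CH:8]=[S:4]`.

As drawn, from left to right, this step is a six-electron ring opening of a 2H-thiopyran, in which the bond from sulfur to the saturated ring carbon breaks, to an open-chain thiocarbonyl compound with a cis middle double bond.

Reading the drawing first. The ring has six atoms: S4, C3, C5, C6, C7 and C8. C3 is the saturated ring carbon and bears two methyl groups, and C6 bears the methoxymethyl group. In the reactant, C5 and C6 share a double bond, and so do C7 and C8. S4-C3 breaks. In the product, C3-C5, C6-C7 and S4-C8 are drawn double, while C5-C6 and C7-C8 are drawn single. Sulfur ends up as a thiocarbonyl group on C8.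

Now the forecaster's line of thought. It thought the new carbon-sulfur double bond would be weak. It reasoned that the ring opening would therefore gain little from that bond. The forecaster concluded that the open chain would sit above the ring in energy. It reasoned that an uphill step would put the transition state late, toward the product. The forecaster judged the barrier by comparison with related ring openings. The weak thiocarbonyl bond should push that barrier up. The tertiary carbon at C3 should push it down somewhat, and the two methyl groups there should help as well. At a late transition state, S4-C3 would be stretched well beyond its starting length.

Now the calculation, beginning with the saddle point itself. It has a single imaginary frequency of 247i cm-1, and the path runs in one stage.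

Height next. Unless something else is named, an energy here is an electronic energy with zero-point energy at ωB97M-V/def2-TZVP on geometries from B3LYP-D3(BJ)/def2-SVP in the gas phase and a barrier is counted from the reactant at its lowest located minimum. The calculation gives a 28.5 kcal/mol barrier at ωB97M-V/def2-TZVP//B3LYP-D3(BJ)/def2-SVP in the gas phase, in electronic energy with zero-point energy, above the reactant at its lowest located minimum. The blind forecast of 27.0 kcal/mol for the barrier in electronic energy with zero-point energy above the reactant at its lowest located minimum at ωB97M-V/def2-TZVP//B3LYP-D3(BJ)/def2-SVP in the gas phase lies 1.5 kcal/mol under the calculated value and counts as a hit. For the step as a whole, the figure to note is a 16.8 kcal/mol reaction energy at ωB97M-V/def2-TZVP//B3LYP-D3(BJ)/def2-SVP in the gas phase, in electronic energy with zero-point energy, between the reactant and the product, each at its lowest located minimum.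

On to the geometry. The bond that breaks has an S4-C3 distance of 1.87 Å at the reactant end of the path and an S4-C3 distance of 2.65 Å at the transition state. The forecast of 2.35 Å for S4-C3 is 0.30 Å shorter than the calculated value.

Then the electrons. Bond orders are Wiberg bond orders in the IAO basis and charges are IAO charges, at B3LYP-D3(BJ)/def2-SVP. Sulfur and C3 are the two ends of the breaking bond, so I take them one at a time. The calculation assigns 0.16 e on S4 at the reactant end of the path and -0.08 e on S4 at the transition state. The other end has 0.00 e on C3 at the reactant end of the path and 0.13 e on C3 at the transition state.

The remaining ring bonds come next, taken at the saddle point. Three of them carry an S4-C8 bond order of 1.55, a C3-C5 bond order of 1.46 and a C6-C7 bond order of 1.40. The other two carry a C5-C6 bond order of 1.34 and a C7-C8 bond order of 1.38. The breaking bond itself shows an S4-C3 bond order of 0.28. In terms of progress, S4-C3 has covered 74% of the way to its product bond order.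

The blind forecast that the transition state would be late holds: the transition state is late.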